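In `FC(F)(F)O[CH2:3]/[CH:7]=[CH:11]\[CH:4]=[CH:1]/[CH:6]=[CH2:10]>>FC(F)(F)O/[CH:3]=[CH:7]/[CH:11]=[CH:4]\[CH:1]=[CH:6]/[CH3:10]`, the left-hand molecule carries a trifluoromethoxy group on C3, the saturated carbon at one end of a chain of seven carbons. C3 bears that oxygen, two hydrogens, one of them H3, and its link to C7. As drawn, from left to right, this step is a [1,7]-sigmatropic hydrogen shift. Reading along the chain from C3, the carbons run C7, C11, C4, C1, C6 and C10. Three double bonds stand in this chain, between C7 and C11, between C4 and C1, and between C6 and C10, each parted from the next by one single bond. The reactant is therefore a conjugated triene with an oxygen on the carbon next to its end. The double bonds between C7 and C11 and between C4 and C1 are drawn cis. C10, at the other end of the chain, is a bare methylene end with two hydrogens and no other group. The three fluorines sit on the carbon beyond the oxygen, and neither that carbon nor the oxygen has a bond that changes. H3 leaves C3 and lands on C10: the H3-C3 bond breaks and the H3-C10 bond forms in the same step. C3-C7, C11-C4 and C1-C6 each rise to a double bond, while C7-C11, C4-C1 and C6-C10 each drop to a single bond. New in the product is a methyl group at C10, and C3 now bears the trifluoromethoxy group, one hydrogen and a double bond to C7, drawn trans; the new double bonds C11-C4 and C1-C6 are drawn cis. Counted from the reactant at its lowest located minimum: electronic energies, gas phase, geometries from B3LYP-D3(BJ)/def2-SVP throughout. This step's barrier reads 21.9 kcal/mol at B3LYP/def2-SVP and 19.8 kcal/mol at B3LYP-D3(BJ)/def2-SVP, a move by -2.1 kcal/mol. Over 210 steps of the class, computed alike, that change has a median of -2.5 kcal/mol; its middle eight tenths run from -4.8 kcal/mol to -1.0 kcal/mol: this step lies inside that span. A next step of this class computed alike: its barrier at B3LYP/def2-SVP plus the class's median, give or take 2.3 kcal/mol, is what to expect at B3LYP-D3(BJ)/def2-SVP: it held in eight of ten or more of these steps. For this step too the sum came within the allowance: 19.4 kcal/mol, 0.4 kcal/mol from its barrier at B3LYP-D3(BJ)/def2-SVP; without the median added the miss is 2.1 kcal/mol; this step is one of the 210 steps counted.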